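Notes on one saddle point, for later. In `[CH2:6]=[N+:4]([O-:3])C1CC1`, C6 is a methylene end, and N4 carries the cyclopropyl group and O3. In `C[C:1](C)=[CH:2]CC#N`, C1 carries two methyl groups, and C2 carries the cyanomethyl group and one hydrogen. The whole step as drawn: `C1CC1[N+:4](=[CH2:6])[O-:3].C[C:1](C)=[CH:2]CC#N>>C[C:1]1(C)[O:3][N:4](C2CC2)[CH2:6][C@H:2]1CC#N`. As drawn, from left to right, this step is a 1,3-dipolar cycloaddition of a nitrone to an alkene.

Two bonds form, C6-C2 and O3-C1. C6-N4 drops to a single bond, and C2-C1 drops to a single bond. The new ring holds C1, O3, N4, C6 and C2, five atoms in all. The cyclopropyl group stays on N4 and the cyanomethyl group stays on C2. The saddle point in these notes is the exo one. One saddle point can carry several numbers, all correct. How high is this barrier? Which kind of energy is meant, and from which zero is it counted?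

I take as home the setting, unless another is named: electronic energy, ωB97M-V/def2-TZVP//B3LYP-D3(BJ)/def2-SVP, the gas phase, with a barrier measured from the separated molecules. There the saddle point has a barrier of 14.1 kcal/mol above the separated molecules, in electronic energy at ωB97M-V/def2-TZVP//B3LYP-D3(BJ)/def2-SVP in the gas phase.

Now through the kinds of energy, keeping the separated molecules as the zero. Zero-point energy is the vibrational energy that a molecule keeps even in its lowest vibrational state. With that term included, the saddle point has a barrier of 15.3 kcal/mol above the separated molecules, in electronic energy with zero-point energy at ωB97M-V/def2-TZVP//B3LYP-D3(BJ)/def2-SVP in the gas phase. Enthalpy is next, with a barrier of 14.8 kcal/mol above the separated molecules, in enthalpy at ωB97M-V/def2-TZVP//B3LYP-D3(BJ)/def2-SVP in the gas phase. Free energy in the harmonic treatment comes in with a barrier of 29.1 kcal/mol above the separated molecules, in free energy (harmonic, 1 atm) at ωB97M-V/def2-TZVP//B3LYP-D3(BJ)/def2-SVP in the gas phase. Treating the low modes after Grimme, the calculation has a barrier of 29.4 kcal/mol above the separated molecules, in free energy (low modes after Grimme, 1 atm) at ωB97M-V/def2-TZVP//B3LYP-D3(BJ)/def2-SVP in the gas phase. The last switch is the standard state. With that switch, the harmonic treatment has a barrier of 27.2 kcal/mol above the separated molecules, in free energy (harmonic, 1 M) at ωB97M-V/def2-TZVP//B3LYP-D3(BJ)/def2-SVP in the gas phase. The Grimme treatment has a barrier of 27.5 kcal/mol above the separated molecules, in free energy (low modes after Grimme, 1 M) at ωB97M-V/def2-TZVP//B3LYP-D3(BJ)/def2-SVP in the gas phase.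

Up to now every count began at the separated molecules. The two partners also form a complex at the reactant end of the path, and that minimum is a zero of its own. The saddle point then has a barrier of 19.5 kcal/mol above the complex of the two partners, in electronic energy at ωB97M-V/def2-TZVP//B3LYP-D3(BJ)/def2-SVP in the gas phase. The low-mode free energy on this zero gives a barrier of 21.5 kcal/mol above the complex of the two partners, in free energy (low modes after Grimme, 1 atm) at ωB97M-V/def2-TZVP//B3LYP-D3(BJ)/def2-SVP in the gas phase. How far apart do the two zeros lie? Counted from the complex of the two partners the barrier in electronic energy at B3LYP-D3(BJ)/def2-SVP in the gas phase is 7.5 kcal/mol higher than counted from the separated molecules. One caution: in a basis of this size each partner borrows the other's basis functions once the two are close, which lowers the complex and the transition state by a few kcal/mol against the separated molecules (basis-set superposition).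

Where does the step lead? The path shows a reaction energy of -20.3 kcal/mol between the minima at the two ends of the path, in electronic energy at B3LYP-D3(BJ)/def2-SVP in the gas phase. The step has a reaction energy of -27.1 kcal/mol between the minima at the two ends of the path, in electronic energy at ωB97M-V/def2-TZVP//B3LYP-D3(BJ)/def2-SVP in the gas phase.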